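Of the bonds that have to be made and broken in `C[C:4]1(C)[N:8]=[N:3][C:9](CC#N)(CC#N)[S:2]1>>C[C:4](C)=[S+:2][C-:9](CC#N)CC#N.[N:8]#[N:3]`, two are broken, C4-N8 and N3-C9, and none joins a new pair of atoms. The step drawn here, read from left to right, is a loss of dinitrogen from a 2,5-dihydro-1,3,4-thiadiazole to a reactive thiocarbonyl ylide, which goes on to a thiirane in the Barton-Kellogg olefination. The reactant `C[C:4]1(C)[N:8]=[N:3][C:9](CC#N)(CC#N)[S:2]1` is a five-membered ring of S2, C4, N8, N3 and C9. Within it, N8 and N3 are joined by a double bond, each of these nitrogens is bonded to one ring carbon, and S2 stands between C4 and C9. C4 bears two methyl groups. C9 bears two cyanomethyl groups, each a methylene carbon carrying a cyano group. Neither ring carbon bears hydrogen. N8 and N3 end up as the neutral molecule `[N:8]#[N:3]`, in which N8-N3 rises to a triple bond. The other product, `C[C:4](C)=[S+:2][C-:9](CC#N)CC#N`, is an open chain: C4-S2 rises to a double bond, S2 bears a formal positive charge, and C9, now with three neighbours, bears a formal negative charge. In this class one molecule passes through the saddle point; its barriers here are measured from the reactant at its lowest located minimum, at B3LYP-D3(BJ)/def2-SVP, gas phase, on that level's own geometries and harmonic frequencies. Vibrations keep half a quantum each even at absolute zero: the zero-point energy; its change on the way to the saddle point goes into the barrier. This step's barrier is 32.4 kcal/mol in electronic energy and 29.6 kcal/mol with zero-point energy: a correction of -2.8 kcal/mol. The class is counted over 36 steps: their median correction is -2.5 kcal/mol, and four in five of them fall between -2.8 kcal/mol and -2.3 kcal/mol; the step told here lies at the lower end of that range. On a further step of the class take 2.5 kcal/mol off the electronic barrier and keep a margin of 0.3 kcal/mol: that held in at least four of five counted steps. On this step the rule predicts 29.9 kcal/mol, the calculation finds 29.6 kcal/mol, 0.3 kcal/mol away, inside the margin.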